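What exactly changes between the two sides of this step, atom by atom?

Begin with the groups on the reacting atoms, read off the drawing: `N#Cc1cccc([N+:2](=[CH2:5])[CH-:6]/[CH:3]=[CH:1]\[CH3:10])c1>>N#Cc1cccc([N:2]([CH3:5])/[CH:6]=[CH:3]\[CH:1]=[CH2:10])c1`. On the left, C5 is a methylene carbon joined by a double bond to N2, and N2 also bears a benzene ring with a cyano group meta to it. C10 is a methyl carbon on C1, and H10 is one of its three hydrogens.

The step drawn here, read from left to right, is a [1,6] shift of hydrogen from a methyl group, cis to the dipole on the far carbon of the vinyl group, to the methylene end of a vinyl azomethine ylide, giving an N-methyl-1-aminodiene.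

The left-hand molecule carries a formal plus charge on N2 and a formal minus charge on C6. C6 bears one hydrogen and is joined to C3. C1 and C3 each bear one hydrogen and share a double bond, drawn cis. On the right-hand side, the new bond is H10-C5, and C5 is now a methyl carbon with three hydrogens. H10-C10 breaks: H10 passes from C10 to C5, and C10 is left with two hydrogens as a methylene end. C10-C1 rises to a double bond, C1-C3 drops to a single bond, and C3-C6 rises to a double bond, drawn cis. N2-C5 drops to a single bond, and the right-hand molecule has no formal charges on N2 or C6.

The two levels differ in how the energy is computed, not in the structures: the geometries are those of B3LYP-D3(BJ)/def2-SVP; all energies are electronic energies in the gas phase; by reaction energy is meant the difference between the reactant and the product, each at its lowest located minimum. From B3LYP-D3(BJ)/def2-SVP to ωB97M-V/def2-TZVP this step's reaction energy goes from -26.9 kcal/mol to -31.1 kcal/mol; that is a shift of -4.2 kcal/mol. For this class (127 counted steps), shifts run from -5.7 kcal/mol to -3.3 kcal/mol in eight cases of ten, with a median of -4.5 kcal/mol; among those counted, this step lies inside that span. For a further step in this class, take 4.5 kcal/mol off the value at B3LYP-D3(BJ)/def2-SVP, and the result estimates that step's reaction energy at ωB97M-V/def2-TZVP, with a margin of 1.2 kcal/mol (how far that span reaches from its median); the margin tells how well the one level can stand in for the other in this class, not how accurate either is. On this step: -26.9 kcal/mol less 4.5 kcal/mol gives -31.4 kcal/mol; the value computed at ωB97M-V/def2-TZVP is -31.1 kcal/mol; the two values lie 0.3 kcal/mol apart, inside the margin; without the median shift the two values lie 4.2 kcal/mol apart.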